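In `C[CH:10](C)[C:5](N)([OH:1])[NH:4][CH:6]=[O:8]>>C[CH:10](C)[CH:6]([OH:8])[NH:4][C:5](N)=[O:1]` the bonds to be made are C6-C10 and O8-H1, and the bonds to be broken are C10-C5 and O1-H1. In this step a carbon-carbon bond forms, a hydrogen-oxygen bond forms, a carbon-carbon bond breaks, a hydrogen-oxygen bond breaks, a carbon-oxygen single bond becomes a double bond and a carbon-oxygen double bond becomes a single bond; the steps of its class, steps that start from one molecule, taken from two public data sets and computed anew, all share this pattern of bonds between the same elements. Of a structure only the changing bonds, and which of them have an atom in common, decide on membership; 10 non-hydrogen atoms is the largest member's size.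

What is the reactant? It is a single open-chain molecule in which N4, bearing one hydrogen, links two carbons. C5 bears no hydrogen. Its four neighbours are C10 of an isopropyl group, the nitrogen of an amino group, O1 of a hydroxyl group and N4. C6 is a formyl carbon, with one hydrogen, a double bond to O8 and N4 as its remaining neighbour.

What passes from C5 to C6? The isopropyl group does, attached through C10, the carbon with two methyl groups and one hydrogen.

Which atom changes partner between the two oxygens? H1 passes from O1 to O8. C5-O1 rises to a double bond, and C6-O8 drops to a single bond.

What do the reacting atoms form at the saddle point? Six of the seven named atoms form a ring: C5, C10, C6, O8, H1 and O1. N4 lies outside it.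

What is new in the product? C5 is now a carbonyl carbon, bearing O1, the amino group and N4. C6 now bears the isopropyl group, the hydroxyl group of O8 and the former H1, its own hydrogen and N4.

Measured from the minimum at the reactant end of the path, the two barriers share one level, B3LYP-D3(BJ)/def2-SVP, which also gave geometries and harmonic frequencies; the gas counts as ideal, 1 atm, 298.15 K; in this class one molecule passes through the saddle point. The Gibbs free energy of activation is the electronic barrier plus the changes in zero-point energy and thermal enthalpy, plus the entropy term, which is minus the temperature times the change in entropy. This step's barrier goes from 72.3 kcal/mol in electronic energy to 70.0 kcal/mol in free energy: by -2.3 kcal/mol. Among 162 steps of this class the correction runs from -4.0 kcal/mol to -1.5 kcal/mol in four cases of five, with -2.6 kcal/mol as its median; the step told here lies inside that range. For a further step of the class: its electronic barrier less 2.6 kcal/mol, margin 1.4 kcal/mol: enough in at least four of five counted steps. The rule's answer for this step is 69.7 kcal/mol, the calculated barrier 70.0 kcal/mol; they part by 0.3 kcal/mol: inside the margin.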